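Start from what is drawn: `N#CC[C:2]1=[C:10](F)[C:6](=[O:7])[C:9](=[O:4])[O:1]1>>N#CC[C:2]([C:10](F)=[C:6]=[O:7])=[O:1].[C-:9]#[O+:4]`. The ring has five atoms. C9 carries the carbonyl oxygen O4 and sits between the ring oxygen O1 and C6, which is itself a carbonyl carbon bearing O7. Fluorine sits on C10, next to C6, and the cyanomethyl group sits on C2, next to O1. Two bonds break, O1-C9 and C9-C6, and C9 leaves with O4 as carbon monoxide. On the product side C6 carries O7 and is double-bonded to C10, and C2-C10 has dropped to a single bond, while O1 stands on C2 as a carbonyl oxygen.

As drawn, from left to right, this step is a loss of carbon monoxide from a furan-2,3-dione to an alpha-oxoketene.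

What would the structures alone lead one to expect? The forecaster judged that the fluorine on C10 would do little to ease the climb. It expected the cyanomethyl group on C2 to matter little as well. The forecaster reasoned that the energy balance would come from trading the two single bonds to C9 for the triple bond of carbon monoxide and the extra pi bonds of the product. It expected that balance to be close to neutral but somewhat uphill, since the ring with its two carbonyls should be well stabilized.

Before any number means anything, which energy is meant, and counted from where? The setting, unless another is named: electronic energy, ωB97M-V/def2-TZVP//B3LYP-D3(BJ)/def2-SVP, the gas phase, with a barrier measured from the reactant at its lowest located minimum. How high, then, is the saddle point? The calculation finds a 28.2 kcal/mol barrier in electronic energy above the reactant at its lowest located minimum at ωB97M-V/def2-TZVP//B3LYP-D3(BJ)/def2-SVP in the gas phase. The blind forecast of 32.0 kcal/mol for the barrier in electronic energy above the reactant at its lowest located minimum at ωB97M-V/def2-TZVP//B3LYP-D3(BJ)/def2-SVP in the gas phase proved 3.8 kcal/mol too high.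

Is that bare figure the one to quote? Zero-point motion brings a 25.3 kcal/mol barrier in electronic energy with zero-point energy above the reactant at its lowest located minimum at ωB97M-V/def2-TZVP//B3LYP-D3(BJ)/def2-SVP in the gas phase. Thermal terms bring a 26.0 kcal/mol barrier in enthalpy above the reactant at its lowest located minimum at ωB97M-V/def2-TZVP//B3LYP-D3(BJ)/def2-SVP in the gas phase. The free energy comes as a 24.3 kcal/mol barrier in free energy (harmonic, 1 atm) above the reactant at its lowest located minimum at ωB97M-V/def2-TZVP//B3LYP-D3(BJ)/def2-SVP in the gas phase and as a 24.5 kcal/mol barrier in free energy (low modes after Grimme, 1 atm) above the reactant at its lowest located minimum at ωB97M-V/def2-TZVP//B3LYP-D3(BJ)/def2-SVP in the gas phase. A standard state names the reference to which each species in a free energy is referred, and for dissolved molecules that reference is a fixed concentration. For that state the saddle point stands at a 24.3 kcal/mol barrier in free energy (harmonic, 1 M) above the reactant at its lowest located minimum at ωB97M-V/def2-TZVP//B3LYP-D3(BJ)/def2-SVP in the gas phase and at a 24.5 kcal/mol barrier in free energy (low modes after Grimme, 1 M) above the reactant at its lowest located minimum at ωB97M-V/def2-TZVP//B3LYP-D3(BJ)/def2-SVP in the gas phase.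

Does the starting point of the count matter? Taken from the end of the path itself, the climb comes out as a 27.7 kcal/mol barrier in electronic energy above the minimum at the reactant end of the path at ωB97M-V/def2-TZVP//B3LYP-D3(BJ)/def2-SVP in the gas phase.

Where does the step lead? The path ends at a reaction energy that comes to 15.8 kcal/mol in electronic energy between the minima at the two ends of the path at ωB97M-V/def2-TZVP//B3LYP-D3(BJ)/def2-SVP in the gas phase. The step also carries a reaction energy that comes to 21.8 kcal/mol in electronic energy between the minima at the two ends of the path at B3LYP-D3(BJ)/def2-SVP in the gas phase. The fragments stand at a reaction energy that comes to 18.4 kcal/mol in electronic energy between the separate, relaxed molecules of the two sides at ωB97M-V/def2-TZVP//B3LYP-D3(BJ)/def2-SVP in the gas phase. The blind forecast of 8.0 kcal/mol for the reaction energy in electronic energy between the separate, relaxed molecules of the two sides at ωB97M-V/def2-TZVP//B3LYP-D3(BJ)/def2-SVP in the gas phase proved 10.4 kcal/mol too low.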